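What does the barrier of this hydrogen shift come to in two kinds of calculation, and what should I allow for on a next step of its kind?

Let us begin at the reacting atoms, with the step as drawn: `Oc1co[cH:4][n:5]1>>Oc1c[o+][c-:4][nH:5]1`. C4 carries H4 and has the ring oxygen and N5 as its two ring neighbours, and the ring carbon on the other side of N5 carries a hydroxyl group. The steps of one class all share one pattern of changing bonds between the same elements; in this step a hydrogen-nitrogen bond forms and a carbon-hydrogen bond breaks; the members are steps that start from one molecule, taken from two public data sets and computed anew. The class takes in which changing bonds share an atom and leaves out all else in a structure; in size the members go up to 9 non-hydrogen atoms.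

The reactant `Oc1co[cH:4][n:5]1` is a neutral five-membered ring, an oxazole, and its ring runs from C4 to N5, on to the hydroxyl carbon, then a carbon bearing one hydrogen, then the ring oxygen and back to C4. N5 bears no hydrogen here. C4 and N5 are joined directly, so H4 passes from one ring atom to its neighbour. The C4-H4 bond breaks and the N5-H4 bond forms in the same step. The product `Oc1c[o+][c-:4][nH:5]1` is new in three places: N5 bears the former H4, C4 bears no hydrogen and carries a formal negative charge, and the ring oxygen carries a formal positive charge. These two formal charges stand on neighbouring ring atoms.

On geometries from B3LYP-D3(BJ)/def2-SVP throughout: electronic energies in the gas phase, with barriers from the minimum at the reactant end of the path. Between B3LYP-D3(BJ)/def2-SVP and ωB97M-V/def2-TZVP this step's barrier moves by -2.2 kcal/mol: from 78.0 kcal/mol to 75.8 kcal/mol. Its class, 223 steps computed alike, has a median of -0.8 kcal/mol for that change, with eight of ten from -2.2 kcal/mol to +1.9 kcal/mol: this step lies at the lower edge of that span. A median move of -0.8 kcal/mol is less than the scatter around it: the allowance counts for more than the median; what carries over to a next step computed alike is the barrier at B3LYP-D3(BJ)/def2-SVP plus the class's median, with an allowance of 2.7 kcal/mol, as an estimate of the barrier at ωB97M-V/def2-TZVP: eight of ten or more of the counted steps lay inside. Taken as it is, this step's barrier at B3LYP-D3(BJ)/def2-SVP misses the one at ωB97M-V/def2-TZVP by 2.2 kcal/mol; the class's median added gives a sum of 77.2 kcal/mol, 1.4 kcal/mol away: within the allowance. This step is one of the 223 steps counted.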